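In `C[C:6]1=[CH:8][CH2:9][CH2:4][CH:2]=[C:11]1c1ccco1.Cl[C:13]#[CH:3]>>C[c:6]1[cH:8][cH:9][cH:4][cH:2][c:11]1-c1ccco1.Cl[CH:13]=[CH2:3]`, the bonds to be made are H9-C3 and H4-C13, and the bonds to be broken are H9-C9 and C4-H4. The step drawn here, read from left to right, is a transfer of two hydrogens from a cyclohexadiene to an alkyne, drawn as one step. Both hydrogens start on C9 and C4, the two neighbouring saturated carbons of the six-membered ring, and they end on C3 and C13, the two carbons of the triple bond, of which C13 carries the chlorine. In the reactant, C6-C8 and C2-C11 are the double bonds of the ring and C9-C4 is a single bond. In the product, C9-C4 gains double-bond character within a benzene ring that carries the methyl group on C6 and the furan ring on C11, and C3-C13 is a double bond. How high is the saddle point of this step? Does its height stay one figure when the kind of energy changes, and when the level of theory changes? And where does the step end?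

For these questions, energies are given in electronic energy at ωB97M-V/def2-TZVP//B3LYP-D3(BJ)/def2-SVP in the gas phase and a barrier is counted from the separated molecules, unless something else is named. The saddle point of the step presents a barrier that comes to 33.3 kcal/mol in electronic energy above the separated molecules at ωB97M-V/def2-TZVP//B3LYP-D3(BJ)/def2-SVP in the gas phase. The first entry beyond that bare figure is a barrier that comes to 30.5 kcal/mol in electronic energy with zero-point energy above the separated molecules at ωB97M-V/def2-TZVP//B3LYP-D3(BJ)/def2-SVP in the gas phase. Next stands a barrier that comes to 29.9 kcal/mol in enthalpy above the separated molecules at ωB97M-V/def2-TZVP//B3LYP-D3(BJ)/def2-SVP in the gas phase. The free energy of activation is the difference in Gibbs free energy between the transition state and the reactants in their standard state, the quantity that enters the rate constant in transition state theory. The vibrations treated as harmonic give a barrier that comes to 40.9 kcal/mol in free energy (harmonic, 1 atm) above the separated molecules at ωB97M-V/def2-TZVP//B3LYP-D3(BJ)/def2-SVP in the gas phase. Exchanging the standard state then gives a barrier that comes to 39.0 kcal/mol in free energy (harmonic, 1 M) above the separated molecules at ωB97M-V/def2-TZVP//B3LYP-D3(BJ)/def2-SVP in the gas phase. A separate treatment of the low modes brings a barrier that comes to 41.9 kcal/mol in free energy (low modes after Grimme, 1 atm) above the separated molecules at ωB97M-V/def2-TZVP//B3LYP-D3(BJ)/def2-SVP in the gas phase. With both changes in place, the saddle point stands at a barrier that comes to 40.0 kcal/mol in free energy (low modes after Grimme, 1 M) above the separated molecules at ωB97M-V/def2-TZVP//B3LYP-D3(BJ)/def2-SVP in the gas phase.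

The structures can stay as they are while the method of the energy evaluation is exchanged. Level after level on the same structures (the saddle point and the minima on both sides, from B3LYP-D3(BJ)/def2-SVP), the barrier in electronic energy above the separated molecules in the gas phase reads 22.5 kcal/mol at B3LYP-D3(BJ)/def2-SVP, 31.9 kcal/mol at M06-2X/6-311+G(d,p), 28.1 kcal/mol at ωB97X-D/def2-SVP and 33.3 kcal/mol at ωB97M-V/def2-TZVP. The comparison can also start from the level of the geometries. With B3LYP-D3(BJ)/def2-SVP as the reference, M06-2X/6-311+G(d,p)//B3LYP-D3(BJ)/def2-SVP gives a barrier, counted from the separated molecules, that is 9.4 kcal/mol higher, in electronic energy in the gas phase. With B3LYP-D3(BJ)/def2-SVP as the reference, ωB97X-D/def2-SVP//B3LYP-D3(BJ)/def2-SVP gives a barrier, counted from the separated molecules, that is 5.6 kcal/mol higher, in electronic energy in the gas phase.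

The step ends with a -58.0 kcal/mol reaction energy in electronic energy between the minima at the two ends of the path at ωB97M-V/def2-TZVP//B3LYP-D3(BJ)/def2-SVP in the gas phase. The same path carries a -62.8 kcal/mol reaction energy in electronic energy between the minima at the two ends of the path at B3LYP-D3(BJ)/def2-SVP in the gas phase.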